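What does the step `N#Cc1cccc(C[N+:4]([B-:7](F)(F)[CH2:8][CH:9]=[CH2:3])=[CH2:5])c1>>N#Cc1cccc(C[N:4]([B:7](F)F)[CH2:5][CH2:3][CH:9]=[CH2:8])c1` do to its bonds, and how high is its barrier? The reacting carbon C5 is a methylene end, doubly bonded to N4. N4 carries a positive formal charge and a benzyl group whose ring has a cyano group in the meta position. N4 is also bonded to B7, which carries a negative formal charge and two fluorine atoms. The remaining bond of B7 goes to C8, the methylene end of an allyl group whose carbons run C8, C9, C3, with the double bond between C9 and the terminal methylene C3. The step drawn here, read from left to right, is a transfer of the allyl group from boron to the imine carbon within the adduct of an allylborane with an imine, over a ring of six, giving an aminoborane. One bond forms and one breaks: C3-C5 forms, joining the terminal methylene of the allyl group to the imine carbon, and C8-B7 breaks, freeing the allyl group from boron. N4-C5 drops to a single bond, C3-C9 drops to a single bond, and C9-C8 rises to a double bond. At the saddle point the six reacting atoms form a ring with the boat shape. The product has a new four-carbon chain on N4, made up of two methylene groups, C5 and C3, and ending in the double bond between C9 and C8; B7 now bears N4 and the two fluorine atoms, and neither B7 nor N4 has a formal charge. Both barriers are electronic energies in the gas phase, counted from the reactant at its lowest located minimum, on geometries from B3LYP-D3(BJ)/def2-SVP. 10.6 kcal/mol at B3LYP-D3(BJ)/def2-SVP, 15.5 kcal/mol at ωB97M-V/def2-TZVP: this step's barrier moves by +4.9 kcal/mol between the two. The moves of 192 steps computed alike in its class have the median +3.8 kcal/mol; eight of ten moves range from +2.8 kcal/mol to +4.7 kcal/mol: this step lies over the upper end of that span. For a next step computed alike, put the ωB97M-V/def2-TZVP barrier at the B3LYP-D3(BJ)/def2-SVP barrier plus the class's median, allowance 1.0 kcal/mol: of the steps counted, eight of ten or more bear that out. With nothing added this step's barriers at B3LYP-D3(BJ)/def2-SVP and at ωB97M-V/def2-TZVP lie 4.9 kcal/mol apart; the sum comes to 14.4 kcal/mol with the median, 1.1 kcal/mol away: outside the allowance. The 192 steps counted include this step.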